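The forecaster thought at once of a ketene meeting an aldehyde, and it reasoned that the two would close a four-membered lactone ring. Partner A is `O=[C:9]=[CH:2]F`, which bears C2 and C9, and partner B is `COC([CH:6]=[O:3])OC`, which bears O3 and C6.

The product as drawn has a ring of four atoms, which carries a carbonyl group, a fluorine and a dimethoxymethyl group. C2 bears the fluorine and C6 bears the dimethoxymethyl group. C9 is the central carbon of partner A, and O3 is the carbonyl oxygen of partner B. Two bonds must form, C2-C6 and C9-O3. In the drawn product, C2-C9 drops to a single bond, and so does C6-O3.

Which atom would attack which? The forecaster reasoned that the central carbon C9 would be the electrophile of partner A. It expected O3 to attack C9 as the nucleophile. It expected C2, the fluorine-bearing end, to attack the aldehyde carbon C6.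

What would the two new bonds look like at the saddle point? The forecaster pictured one concerted event with uneven progress. It expected C9-O3 to be fairly short there, with its formation advanced. It expected C2-C6 to be long there, with that bond just beginning.

Where on the path would that saddle point lie? The forecaster judged the transition state to be central overall, since one bond would be advanced and the other would not.

How high would the climb be? The forecaster reasoned that a cycloaddition without a Lewis acid would have to pay for its barrier unaided.

Now to the calculation. The path has a single stage.

What does it cost to get across? The level is ωB97X-D/def2-TZVP//B3LYP-D3(BJ)/def2-SVP in the gas phase and the energies are given in electronic energy, unless something else is named; a barrier is counted from the complex of the two partners. The barrier in electronic energy above the complex of the two partners in the gas phase, always with the saddle point and the minima on both sides as optimised at B3LYP-D3(BJ)/def2-SVP, comes to 14.8 kcal/mol at B3LYP-D3(BJ)/def2-SVP, 15.3 kcal/mol at B3LYP/6-31G(d), 13.2 kcal/mol at B3LYP-D3(BJ)/6-31G(d), 17.0 kcal/mol at ωB97M-V/def2-TZVP and 18.0 kcal/mol at ωB97X-D/def2-TZVP. The blind forecast of 24.0 kcal/mol for the barrier in electronic energy above the complex of the two partners at ωB97X-D/def2-TZVP//B3LYP-D3(BJ)/def2-SVP in the gas phase was 6.0 kcal/mol too high.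

What lies at the far end of the path? The step as a whole carries a reaction energy of -41.4 kcal/mol in electronic energy between the minima at the two ends of the path at ωB97X-D/def2-TZVP//B3LYP-D3(BJ)/def2-SVP in the gas phase.

What does each partner pay to reach the shape it has at the saddle point? Partner A takes 14.9 kcal/mol of electronic energy to distort partner A into its transition-state shape at B3LYP-D3(BJ)/def2-SVP in the gas phase. Partner B takes 4.0 kcal/mol of electronic energy to distort partner B into its transition-state shape at B3LYP-D3(BJ)/def2-SVP in the gas phase. Against these two costs stands an electronic interaction energy of -12.0 kcal/mol between the two distorted partners at the transition state at B3LYP-D3(BJ)/def2-SVP in the gas phase.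

Next, the geometry of the saddle point, one new bond at a time. The optimised structure has C2-C6 measuring 2.37 Å at the transition state. The forecast of 2.35 Å for C2-C6 was 0.02 Å too short, which counts as a hit. The carbon-oxygen contact comes next, with C9-O3 measuring 1.87 Å. The forecast of 1.75 Å for C9-O3 was 0.12 Å too short, which counts as a hit. On the product side, the ring closes with C2-C6 measuring 1.54 Å at the product end of the path and C9-O3 measuring 1.37 Å.

The electrons come last. Bond orders are Wiberg bond orders in the IAO basis and charges are IAO charges, at B3LYP-D3(BJ)/def2-SVP. The two new bonds appear at the saddle point with a C2-C6 bond order of 0.22 at the transition state and a C9-O3 bond order of 0.36. The two bonds already present in the partners stand there with a C2-C9 bond order of 1.40 and a C6-O3 bond order of 1.50.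

Does charge pass between the partners? The saddle point carries a net charge of -0.02 e on partner A at the transition state and a net charge of 0.02 e on partner B at the transition state.

How far along the path does all this put the saddle point? C2-C6 has made 23% of its change in bond order at the transition state, and C9-O3 has made 33% of its change in bond order. The two forming bonds have made 28% of their change in bond order on average. The blind forecast that the transition state would be central does not hold: the transition state is early.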